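`C[O:8][C:1](C)(C)[C@@H:4](N)[CH2:9]N`

The ring of four reacting atoms at the saddle point, made up of C1, C9, C4 and O8, belongs to this step: `C[O:8][C:1](C)(C)[C@@H:4](N)[CH2:9]N>>C[O:8][C@@H:4](N)[C:1](C)(C)[CH2:9]N`. The class of this step gathers steps that start from one molecule, drawn from two public data sets and recomputed at one level, in each of which, as here, a carbon-carbon bond forms, a carbon-oxygen bond forms, a carbon-carbon bond breaks and a carbon-oxygen bond breaks. Membership goes by the changing bonds and by which of them share an atom, not by what else the molecule bears; the largest member has 10 non-hydrogen atoms. The reactant is an open-chain diamine and methyl ether of nine non-hydrogen atoms, and the product is an isomer of it. Every bond in the reactant is a single bond, and no atom carries a formal charge. C9, C4 and C1 stand in a row along the backbone. C1 is a tertiary carbon with two methyl groups and the ether oxygen O8, and it carries no hydrogen. C4 is a stereocentre with one hydrogen and a primary amino group. C9 is a methylene carbon with the second primary amino group. Two bonds break and two form. The C1-O8 bond breaks between the tertiary carbon and the ether oxygen, and the C4-C9 bond breaks between the stereocentre and the methylene carbon. The C4-O8 bond forms between the stereocentre and that oxygen, and the C1-C9 bond forms between the tertiary carbon and the methylene carbon. In the product, C4 bears an oxygen and a nitrogen on one carbon, and C1 is a quaternary carbon with four carbon neighbours. In this class one molecule passes through the saddle point; level, geometries and harmonic frequencies: B3LYP-D3(BJ)/def2-SVP; an ideal gas, 298.15 K, 1 atm; barriers count from the minimum at the reactant end of the path. A free energy of activation holds more than the electronic barrier: the changes in zero-point energy and thermal enthalpy, and the entropy change times minus the temperature. In electronic energy the barrier is 79.5 kcal/mol, in free energy 73.4 kcal/mol: this step's correction comes to -6.1 kcal/mol. By itself the entropy term is -1.7 kcal/mol: on one molecule's way to the saddle point, translation and nearly all rotation stay as they were. Among 92 steps of this class the correction runs from -6.5 kcal/mol to -2.4 kcal/mol in four cases of five, with -4.9 kcal/mol as its median; the step told here lies inside that range. With 4.9 kcal/mol taken off, the electronic barrier met the barrier in free energy within 2.5 kcal/mol in at least four of five counted steps; the same serves for a further step of the class. What the median correction gives here, 74.6 kcal/mol, misses the computed 73.4 kcal/mol by 1.2 kcal/mol: inside the margin.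

How often such an estimate holds was counted on some computed cases of the class; for further cases it may hold less often.

This step's electronic barrier is better taken from ωB97M-V/def2-TZVP, which on the same geometries gives 88.0 kcal/mol.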